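`N#C[c:3]1[cH:8][cH:7]o[cH:9]1.C[N:6]=[O:2]>>C[N:6]1[C@@H:9]2O[C@@H:7]([CH:8]=[C:3]2C#N)[O:2]1`

`Br[c:3]1[cH:8][cH:7]o[cH:9]1.C[N:6]=[O:2]>>C[N:6]1[C@H:9]2O[C@H:7]([CH:8]=[C:3]2Br)[O:2]1`

One class holds both reactions shown: taken from left to right as drawn, either one is a hetero-Diels-Alder reaction of a diene with a heterodienophile.

The cyano member and the bromo member share the same partner and the same ring. On the left-hand side of each stand nitrosomethane, with N6 double-bonded to O2 and a methyl group on N6, and a furan whose ring runs C3, C8, C7, the ring oxygen, C9. On the right-hand side of each stands one bicyclic adduct. That side has two bonds that the left-hand side lacks: C9-N6 and C7-O2 form. They close a six-membered ring of N6, C9, C3, C8, C7 and O2, and the furan oxygen now bridges C9 and C7. No bond breaks outright. N6-O2 drops to a single bond, as do C9-C3 and C8-C7, and C3-C8 rises to a double bond. The one group that is changed stands on C3: a cyano group in the cyano member, a bromine atom in the bromo member. On the left-hand side, C3 is a furan carbon next to C9, with C8 between it and C7. On the right-hand side, the group sits on an end of the new double bond, still next to C9, which now carries N6.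

A difference of 1.0 kcal/mol or less is too close to call; above that, the lower reaction energy is the more negative or less positive one; gas phase and electronic energy are common to the four reaction energies; for both members the reaction energy is taken between the separate, relaxed molecules of the two sides, right-hand side less left-hand side; reactants and products keep the structures optimised at B3LYP-D3(BJ)/def2-SVP, at whichever level their energy is computed.

At B3LYP-D3(BJ)/def2-SVP the reaction energy of the cyano member is -3.2 kcal/mol and that of the bromo member -5.3 kcal/mol; the difference comes to 2.1 kcal/mol, and the lower value belongs to the bromo member.

For the reaction energy at B3LYP-D3(BJ)/def2-TZVP the calculation returns 0.9 kcal/mol for the cyano member and -1.3 kcal/mol for the bromo member: a difference of 2.2 kcal/mol, and the bromo member lies lower.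

Run the bromo member's reaction forwards and the cyano member's backwards, on paper: the energy of that exchange is the bromo member's reaction energy less the cyano member's.

The step from B3LYP-D3(BJ)/def2-SVP to B3LYP-D3(BJ)/def2-TZVP changes the reaction energy of the cyano member by +4.1 kcal/mol and that of the bromo member by +4.0 kcal/mol: the difference goes from -2.1 kcal/mol to -2.2 kcal/mol, a change of 0.1 kcal/mol.

In this class, where 527 pairs of 530 reactions are counted, this change of level shifts a reaction energy by 6.7 kcal/mol and the difference within a pair by 0.4 kcal/mol, median sizes; in eight pairs out of ten the difference changes by at most 1.0 kcal/mol; for the 381 pairs that can be ranked at B3LYP-D3(BJ)/def2-SVP, the ranking at B3LYP-D3(BJ)/def2-TZVP is the same in 360, reversed in 2 and too close to call in 19; that count includes this pair.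

In the case of one more pair from this class, take the difference as it stands at B3LYP-D3(BJ)/def2-SVP and use that value at B3LYP-D3(BJ)/def2-TZVP: eight pairs out of ten stay within 1.0 kcal/mol; the lower member stays the lower in 360 of 381 pairs that can be ranked; one reaction energy alone shifts by 6.7 kcal/mol in the median, at least double the 0.4 kcal/mol of a difference; whether either level is right in itself, these counts do not say.

Held against that rule, this pair's difference changes by 0.1 kcal/mol, within the rule's 1.0 kcal/mol; the ranking is the same both times: the bromo member lies lower at B3LYP-D3(BJ)/def2-SVP and at B3LYP-D3(BJ)/def2-TZVP.

How often such an estimate holds was counted on some computed cases of the class; for further cases it may hold less often.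

With the geometries unchanged, a better level, ωB97M-V/def2-TZVP, gives reaction energies of -6.0 kcal/mol for the cyano member and -8.4 kcal/mol for the bromo member. In electronic energy the step for the cyano member is therefore downhill, not uphill.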